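What can be known before any calculation? The forecaster could see the structures, the bonds that change, the level and the medium. It could see no number of the calculation: no height of the saddle point, no distance at that point, no hint of where along the path the saddle point lies. The step as drawn is `CCOc1ccc(-[c:3]2[n:8][s:9][c:7](=O)[o:2]2)cc1>>CCOc1ccc([C:3]#[N+:8][S-:9])cc1.O=[C:7]=[O:2]`. On the left stands a ring of five atoms: C3, N8, S9, C7 and O2. C3 bears the ethoxyphenyl group, and C7 bears an oxygen outside the ring. On the right, C3 and N8 are joined by a triple bond, and S9 stands at the end of the chain with a formal negative charge. C7 and O2 have left as carbon dioxide. Two bonds break, C3-O2 and S9-C7.

As drawn, from left to right, this step is a loss of carbon dioxide from a 1,3,4-oxathiazol-2-one to a nitrile sulfide.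

Three things have to be known: how high the barrier is, how long the two breaking bonds are at the saddle point, and where on the path that point lies. The forecaster reasoned that S9-C7 would be the softer of the two bonds. It expected that bond to stretch furthest. The forecaster judged that C3-O2 would be the stronger bond. It should stay partly bonded at the saddle point. The forecaster concluded that the distance for S9-C7 would exceed the distance for C3-O2 there. The forecaster assumed that the step would need heating. The forecaster argued that the ethoxyphenyl group on C3 would ease the barrier a little, and it inferred its figure for the barrier from these two thoughts. The forecaster pictured the saddle point midway between the ring and the separated fragments, and it concluded that the transition state would be central.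

Each of these can now be put to the test, and the energies need a stated footing. Unless something else is named, an energy here is an electronic energy at ωB97M-V/def2-TZVP on geometries from B3LYP-D3(BJ)/def2-SVP in the gas phase, and a barrier is counted from the minimum at the reactant end of the path.

How far apart do the two ends of the path lie? The calculation gives a reaction energy of 17.1 kcal/mol in electronic energy between the minima at the two ends of the path at ωB97M-V/def2-TZVP//B3LYP-D3(BJ)/def2-SVP in the gas phase.

What does a surrounding continuum do to the climb? Going from the gas phase to the SMD (solvation model based on density) continuum model of toluene at B3LYP-D3(BJ)/def2-SVP, in electronic energy, lowers the barrier, counted from the reactant at its lowest located minimum, by 1.3 kcal/mol. Going from the gas phase to the SMD (solvation model based on density) continuum model of acetonitrile at B3LYP-D3(BJ)/def2-SVP, in electronic energy, lowers the barrier, counted from the reactant at its lowest located minimum, by 2.4 kcal/mol.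

Now the climb itself, and how much it depends on the functional and basis set. With the saddle point and the minima on both sides kept as optimised at B3LYP-D3(BJ)/def2-SVP, the barrier in electronic energy above the minimum at the reactant end of the path in the gas phase comes to 33.2 kcal/mol at B3LYP-D3(BJ)/def2-SVP, 33.4 kcal/mol at B3LYP-D3(BJ)/6-31G(d), 39.2 kcal/mol at PBE0-D3(BJ)/def2-SVP, 39.6 kcal/mol at ωB97X-D/def2-TZVP and 40.2 kcal/mol at ωB97M-V/def2-TZVP. The blind forecast of 32.0 kcal/mol for the barrier in electronic energy above the minimum at the reactant end of the path at ωB97M-V/def2-TZVP//B3LYP-D3(BJ)/def2-SVP in the gas phase came out 8.2 kcal/mol too low.

What about the geometry of the saddle point? Start with the carbon-oxygen bond of the ring. The optimised structures have C3-O2 at 1.37 Å at the reactant end of the path and C3-O2 at 2.06 Å at the transition state. The forecast of 1.90 Å for C3-O2 came out 0.16 Å too short.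

The sulfur side comes next. Here the optimised structures have S9-C7 at 1.79 Å at the reactant end of the path and S9-C7 at 2.17 Å at the transition state. The forecast of 2.45 Å for S9-C7 came out 0.28 Å too long.

A distance alone leaves a question open: how much of each bond remains? That needs bond orders, and the movement of electrons needs charges. The charges are IAO charges and the bond orders are of Wiberg's kind, in the IAO basis, at B3LYP-D3(BJ)/def2-SVP.

Take the sulfur atom, which ends as the terminus of the chain. The calculation sets a charge of 0.34 e on S9 at the reactant end of the path beside a charge of 0.10 e on S9 at the transition state. The two atoms bound for carbon dioxide come next. One of them has a charge of -0.30 e on O2 at the reactant end of the path and a charge of -0.44 e on O2 at the transition state. The other has a charge of 0.37 e on C7 at the reactant end of the path and a charge of 0.51 e on C7 at the transition state.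

What is left of the two bonds on their way out? The saddle point carries a C3-O2 bond order of 0.26 and an S9-C7 bond order of 0.54. The two remaining bonds on the list stand at a C3-N8 bond order of 2.22 and a C7-O2 bond order of 1.54.

How far along is each breaking bond, counted from one end of the path to the other? C3-O2 has made 75% of its change in bond order, and S9-C7 has made 48% of its change in bond order. What of the sequence? Along the path C3-O2 changes before S9-C7, and the path has a single stage. The calculation assigns a synchronicity of 0.78 at the transition state. The two breaking bonds have made 61% of their change in bond order on average at the transition state. The blind forecast that the transition state would be central does not hold: this is a late transition state.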